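Notes to self on this step. Start at the reactant end of the path, before any bond has started to change, with everything still as drawn on the left: `Fc1ccccc1[C@H:1]1[CH2:4][CH:3]=[N:7]1>>Fc1ccccc1/[CH:1]=[N:7]/[CH:3]=[CH2:4]`. The step drawn here, read from left to right, is a four-electron ring opening of a 1-azetine.

The left side is a four-membered ring with one carbon-nitrogen double bond in it and a fluorinated benzene ring attached. Walking round the ring: C1 carries the aryl group and one hydrogen, and it is a stereocentre as drawn. From C1 the ring goes on to C4, a methylene carbon with two hydrogens, then to C3, which has one hydrogen and a double bond to N7. N7 closes back onto C1 by a single bond and carries neither hydrogen nor substituent. The fluorine stands on the benzene ring at the carbon next to the one bound to C1, the ortho position. So the one group beyond hydrogen on any of the four reacting atoms is this ortho-fluorophenyl group on C1.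

Now the bookkeeping, read from left to right. C4-C1 breaks. C4-C3 rises to a double bond. N7-C1 rises to a double bond. C3-N7 drops to a single bond. That makes one bond lost, two gaining order and one losing order, and nothing forms between atoms that were unbonded on the left.

The right side is an open chain, and the same four atoms stand along it in the order C1, N7, C3, C4, with double, single and double bonds in turn. C1 and C4, neighbours in the ring, are now the two ends of that chain. N7 has the same two neighbours, C1 and C3, on both sides of the arrow; the orders of its two bonds have swapped. C3 likewise stays bound to N7 and C4. No hydrogen moves: C4 is a terminal methylene carbon with its two hydrogens, C3 has its one, and C1 has its one along with the aryl group. C1 is no longer a stereocentre, and the double bond N7-C1 is drawn with the aryl group and C3 on opposite sides.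

So the question for this step: how far has C4-C1 come at the saddle point?

At B3LYP-D3(BJ)/def2-SVP in the gas phase: electronic energies, counted from the minimum at the reactant end of the path; a bond's progress is the share made of its change in Wiberg bond order between the path's two ends. This step's barrier is 26.7 kcal/mol and its reaction energy -12.1 kcal/mol. The saddle point has C4-C1 at 2.10 Å (bond order 0.57). The 284 steps of its class, computed alike, have a median of 46% for how far the breaking bond has come at the saddle point, and eight of ten lie between 44% and 50%; here it is 45%: this step lies at the lower edge of that span, within a point of its end. These steps split at their median reaction energy, -6.2 kcal/mol: the more downhill half has its saddle points at a median of 45%, the other half at 47%: in this class the bonds have come less far at the saddle points of the more downhill steps; this step is of the more downhill half. Taken class by class, 87 classes computed alike: the classes' saddle points lie at a median of 27% in the third with the most downhill median reaction energies (-107.9 kcal/mol to -31.5 kcal/mol), 39% in the middle third, 51% in the third at the uphill end (-9.5 kcal/mol to +39.7 kcal/mol); this step's class, at -6.2 kcal/mol, belongs to the last third; for related steps textbooks know this direction, the more downhill the earlier the saddle point, as the Hammond postulate. On a next step of this step's class allow for 4 points to either side of the class's median: eight of ten or more of its steps lie within that; less far the more downhill that next step is.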